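Seeing `C[CH:4]([C:6](O)=[O:8])[CH:5](O)[OH:2]`, the forecaster thought of a fragmentation through a ring, with everything happening in a single event. The drawn structures say what has to change. C5 carries two hydroxyl groups, and one of them is O2 with H2. C5 is joined to C4, which bears a methyl group and the acid carbon C6, and C6 has the carbonyl oxygen O8. In the products `[O:2]=[CH:5]O` and `C[CH:4]=[C:6](O)[OH:8]`, the former H2 sits on O8. The O8-H2 bond forms, O2-H2 breaks and C5-C4 breaks. C5-O2 rises to a double bond, C4-C6 rises to a double bond, and C6-O8 drops to a single bond. The whole step reads `C[CH:4]([C:6](O)=[O:8])[CH:5](O)[OH:2]>>O[CH:5]=[O:2].C[CH:4]=[C:6](O)[OH:8]`.

The forecaster reasoned that the second hydroxyl group on C5 should help the new carbonyl group there. It reasoned that the acid carbonyl oxygen should take up a hydrogen readily enough. Against this, the forecaster judged the fragment with two hydroxyl groups on one alkene carbon to be a high-energy form of an acid, so the step was expected to cost energy. The methyl group on C4 was thought to do next to nothing for the barrier. With no catalyst to help, the forecaster expected a high barrier, and it expected the energy cost of the step to push that barrier up further. For the geometry it pictured a carbon-carbon bond that would be clearly stretched. The hydrogen was expected to lie somewhat past the midpoint of its way from O2 to O8. The forecaster weighed the advanced carbon-carbon cleavage against a hydrogen that would still be shared between two oxygens, and it concluded that the transition state should be central.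

Now to the calculation, geometry to begin with. The reacting atoms form a ring of six atoms at the saddle point, and the path runs in one stage. The carbon-carbon bond starts from a C5-C4 distance of 1.54 Å at the reactant end of the path, and the optimised saddle point has a C5-C4 distance of 2.12 Å at the transition state. On this bond, the forecast of 2.15 Å for C5-C4 is 0.03 Å longer than the calculated value and counts as a hit. The hydrogen starts from an O2-H2 distance of 0.98 Å at the reactant end of the path. At the saddle point the two oxygens share it, with an O2-H2 distance of 1.30 Å at the transition state and an O8-H2 distance of 1.12 Å. The forecast of 1.15 Å for O8-H2 is 0.03 Å longer than the calculated value and counts as a hit.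

The next question is how high the saddle point lies. For the energies, the level is M06-2X/def2-TZVP//B3LYP-D3(BJ)/def2-SVP in the gas phase and the energies are given in electronic energy, unless something else is named; a barrier is counted from the minimum at the reactant end of the path. The step itself comes out with a reaction energy of 26.7 kcal/mol in electronic energy between the minima at the two ends of the path at M06-2X/def2-TZVP//B3LYP-D3(BJ)/def2-SVP in the gas phase. A second functional on the same geometries gives a barrier of 40.0 kcal/mol in electronic energy above the minimum at the reactant end of the path at ωB97M-V/def2-TZVP//B3LYP-D3(BJ)/def2-SVP in the gas phase. The climb from the reactant minimum is found as a barrier of 38.4 kcal/mol in electronic energy above the minimum at the reactant end of the path at M06-2X/def2-TZVP//B3LYP-D3(BJ)/def2-SVP in the gas phase. As to that height, the blind forecast of 40.0 kcal/mol for the barrier in electronic energy above the minimum at the reactant end of the path at M06-2X/def2-TZVP//B3LYP-D3(BJ)/def2-SVP in the gas phase lies 1.6 kcal/mol over the calculated value and counts as a hit.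

What remains is how far the bonds have come at the top. Here charges are IAO charges and bond orders are Wiberg bond orders in the IAO basis, at B3LYP-D3(BJ)/def2-SVP. For the hydrogen's new bond, O8-H2 stands at 63% of its change in bond order at the transition state, and for its old one, O2-H2 stands at 63% of its change in bond order. For the carbon-carbon bond, C5-C4 stands at 60% of its change in bond order. Over the whole set, the three forming and breaking bonds have made 62% of their change in bond order on average. Regarding the place of the saddle point along the path, the blind forecast that the transition state would be central does not hold: the transition state is late.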